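I start with what is drawn. The reactant is `C[NH:8][C@@H:3](C)[CH2:6][O:5]O`. C3 carries a methyl group, a hydrogen and the methylamino nitrogen N8. Its neighbour C6 is a methylene carbon, and it holds O5, the inner oxygen of a hydroperoxy group. The product is `C[NH:8][CH2:6][C@@H:3](C)[O:5]O`. Same backbone, same two groups, swapped seats. I write down the bookkeeping. C6-N8 forms. C3-O5 forms. C6-O5 breaks. C3-N8 breaks. The reacting atoms C3, C6, O5 and N8 make a ring of four atoms at the transition state.

Now the view from the structures alone, before any number. The forecaster reasoned that the lone pair on nitrogen would do the work. It reasoned that N8 would reach over to C6 while the hydroperoxy group departs from there. The forecaster thought that the departing oxygen could not escape as a free ion without a solvent, so it should swing across to C3. It expected the bond from C3 to nitrogen to loosen somewhat before the oxygen closes on C3, since the oxygen was mistakenly thought to be a weak nucleophile; a hydroperoxide anion is in fact a strong one. The forecaster pictured one transition state with two distinguishable stages along the path. It expected that transition state to sit in the middle, since the two ends should differ little in energy. The forecaster judged that charge separation without a solvent would make the climb costly.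

I need conventions before I walk the path. On the energies: what follows is electronic energy at B3LYP-D3(BJ)/def2-SVP in the gas phase wherever nothing else is named, with each barrier counted from the minimum at the reactant end of the path. On the bonds: by bond order is meant the Wiberg bond order in the IAO basis, by charge the IAO charge.

I go to a point on the way up and look at the methylene end, where nitrogen and oxygen both hold on to C6. There, 24% into the stretch of the path in which the bonds change, the electronic energy at B3LYP-D3(BJ)/def2-SVP in the gas phase stands at 58.3 kcal/mol above the minimum at the reactant end of the path; C6-N8 is 1.87 Å long (bond order 0.35), C3-O5 is 2.54 Å long (0.01), C6-O5 is 1.98 Å long (0.52), C3-N8 is 1.51 Å long (0.90). I note the two bonds at C3 in that same line and move on.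

Where is the top? In the calculation, the transition state comes at 51% of the stretch of the path in which the bonds change. The height of the climb comes out as a 78.0 kcal/mol barrier in electronic energy above the minimum at the reactant end of the path at B3LYP-D3(BJ)/def2-SVP in the gas phase. On the same geometries, the second method returns a 74.3 kcal/mol barrier in electronic energy above the minimum at the reactant end of the path at ωB97M-V/def2-TZVP//B3LYP-D3(BJ)/def2-SVP in the gas phase.

Next I cross over and watch the other carbon. What do the two bonds at C3 look like on the way down? Here, 74% into the stretch of the path in which the bonds change, the electronic energy at B3LYP-D3(BJ)/def2-SVP in the gas phase stands at 62.0 kcal/mol above the minimum at the reactant end of the path; C6-N8 is 1.48 Å long (bond order 0.92), C3-O5 is 2.12 Å long (0.48), C6-O5 is 2.44 Å long (0.02), C3-N8 is 1.98 Å long (0.29).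

Do the bonds change one after the other? For the two bonds to nitrogen, along the path C3-N8 lags behind C6-N8. For the two bonds to oxygen, along the path C3-O5 lags behind C6-O5.

Now I settle accounts, one item at a time. On the height of the climb, the blind forecast of 50.0 kcal/mol for the barrier in electronic energy above the minimum at the reactant end of the path at B3LYP-D3(BJ)/def2-SVP in the gas phase came out 28.0 kcal/mol too low. The blind forecast that the transition state would be central holds: judged by how far the bond changes have come, the transition state is central. As for the two bonds at C3, the forecast that C3-N8 would change before C3-O5 along the path has the numbers leaning in its favour: they put C3-N8 ahead, though not by enough on every measure for a firm call. That leaves the profile of the path: the forecast that the path would run in two stages does not hold: the path runs in one stage.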